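On seeing `c1(C)ccc(cc1)/C=C/C(=O)c1occ[c:9]1[O-:3].C[CH2:1][Br:7]>>c1(C)ccc(/C=C/C(=O)c2[c:9](cco2)[O:3][CH2:1]C)cc1.[Br-:7]`, the forecaster pictured O3 attacking C1 from the back while bromide would depart from the opposite side. The step is a halide displacement at carbon by an aryloxide. In the substrate, O3 carries the formal negative charge and stands on C9 of the five-membered furan ring. The ring carbon next to C9 bears a carbonyl group, and that group is linked through a carbon-carbon double bond to a methyl-substituted benzene ring. In the bromoethane, C1 is a methylene carbon that bears Br7 and a methyl group. As drawn, O3-C1 forms and C1-Br7 breaks.

The forecaster judged this oxygen a poor nucleophile for an anion. It reasoned that the charge would spread into the furan ring and into the neighbouring acyl group. The neighbouring carbonyl oxygen should compete for that charge. O3 was thought to behave like a strongly stabilized oxygen anion. The forecaster argued that part of this stabilization would have to be given up as charge moved toward the departing bromide. The forecaster assumed that the binding of the two partners would add to the climb. The methyl group on C1 was thought to add a further penalty. From these points the forecaster inferred a value for the barrier. The forecaster reasoned that the stabilized anion would make the reaction only moderately exothermic. Such a reaction should have a transition state somewhat later than that of a hard alkoxide. The forecaster expected C1-Br7 to be clearly stretched there and O3-C1 to stand well above its final length.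

Geometries and energies were obtained with OrbMol v2, a neural network potential. Counting starts at the complex of both partners, in gas-phase electronic energy, where nothing else is named. For the displacement, the computation returns a 15.4 kcal/mol barrier. The blind forecast of 20.0 kcal/mol for the barrier ended up 4.6 kcal/mol too high. The barrier is that of a single starting conformer.

GFN2-xTB yielded charges and Wiberg bond orders. Turning to the geometry, the saddle point shows an angle O3-C1-Br7 of 164° in the transition state. The bonds around the reacting atoms carry a C9-O3 bond order of 1.35 at the transition state, an O3-C1 bond order of 0.32 and a C1-Br7 bond order of 0.53. As for the two partners, the substrate has given up charge at the transition state, and the bromoethane has taken up charge at the transition state.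

On the bromine side, the reactant has a C1-Br7 distance of 1.98 Å in the path's first minimum, and the computed saddle point shows C1-Br7 of length 2.45 Å in the transition structure. The forecast of 2.35 Å for C1-Br7 ended up 0.10 Å too short. The oxygen side shows an O3-C1 length of 1.45 Å at the path's end, and the saddle point shows an O3-C1 distance of 2.04 Å in the transition structure. The forecast of 2.00 Å for O3-C1 proved 0.04 Å too short. The potential stands in for ωB97M-V in def2-TZVPD.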